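This case is best approached from the drawn structures. In the azide `[N-:7]=[N+:3]=[N:1]c1cccc([N+](=O)[O-])c1`, N1 is the nitrogen bonded to the benzene ring, and that ring carries a nitro group in the meta position relative to N1. N3 stands in the middle of the three-nitrogen chain, and N7 is the outer nitrogen, with no substituent on it. In the alkene `[CH2:4]=[CH:8]OC`, C8 bears a methoxy group through its oxygen, along with one hydrogen, and C4 is a methylene end.

The reaction as drawn is `O=[N+]([O-])c1cccc([N:1]=[N+:3]=[N-:7])c1.CO[CH:8]=[CH2:4]>>CO[C@H:8]1[N:7]=[N:3][N:1](c2cccc([N+](=O)[O-])c2)[CH2:4]1`. The step drawn here, read from left to right, is a 1,3-dipolar cycloaddition of an azide to an alkene.

Two bonds form, N1-C4 and N7-C8. The drawing thus pairs the aryl-bearing N1 with the methylene carbon C4, and the unsubstituted N7 with the methoxy-bearing C8. C4-C8 drops to a single bond. N1-N3 drops to a single bond as well. The ring of the product is five-membered and holds three nitrogens and two carbons. The methoxy group and the aryl group remain on this ring as substituents.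

The energy of the path and the order in which the two new bonds arise lie outside what a drawing can tell, and for these the discussion turns to the calculation. In what follows, the level is B3LYP-D3(BJ)/def2-SVP in the gas phase, the energies are given in electronic energy and a barrier is counted from the complex of the two partners, unless something else is named; bond orders are Wiberg bond orders in the IAO basis.

The atoms to watch are N1 with C4, and N7 with C8. Once 27% of the stretch of the path in which the bonds change lies behind, the electronic energy at B3LYP-D3(BJ)/def2-SVP in the gas phase has come to 19.1 kcal/mol above the complex of the two partners; N1-C4 measures 2.30 Å (bond order 0.17), N7-C8 measures 2.37 Å (0.17).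

Where along the path does the transition state lie? The transition state comes at 44% of the stretch of the path in which the bonds change. At the transition state the two forming bonds stand, on average, at 35% of their change in bond order; under 40% counts as early and over 60% as late, so it is early; the per cent of the stretch measures something else, the place on the way.

How high is that saddle point? The step has a barrier that comes to 21.5 kcal/mol above the complex of the two partners, in electronic energy at B3LYP-D3(BJ)/def2-SVP in the gas phase. Beside it stands a second figure for the same step, a barrier that comes to 26.2 kcal/mol above the complex of the two partners, in electronic energy at ωB97M-V/def2-TZVP//B3LYP-D3(BJ)/def2-SVP in the gas phase.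

Do the two new bonds change together, or one after the other? Along the path N7-C8 and N1-C4 change together. The path has a single stage.

N1-C4 and N7-C8 are the bonds to look at once more. Once 76% of the stretch of the path in which the bonds change lies behind, the electronic energy at B3LYP-D3(BJ)/def2-SVP in the gas phase has come to 8.0 kcal/mol above the complex of the two partners; N1-C4 measures 1.80 Å (bond order 0.74), N7-C8 measures 1.81 Å (0.72). At 76% of that stretch the path is not yet at its end: the energy there lies 30.4 kcal/mol above the minimum at the product end of the path. For the step as a whole, the calculation finds a reaction energy that comes to -22.4 kcal/mol between the minima at the two ends of the path, in electronic energy at B3LYP-D3(BJ)/def2-SVP in the gas phase.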